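Two bonds have to be made in `C/[N+:4]([CH2-:6])=[CH:2]/C#N.CS[C:7]#[CH:1]>>CS[C:7]1=[CH:1][CH2:6][N:4](C)[C@@H:2]1C#N`: C2-C7 and C6-C1. No bond breaks outright, and C7-C1 drops to a double bond. The left-hand partner, `[CH2-:6]/[N+:4](C)=[CH:2]\C#N`, is an azomethine ylide, a three-atom chain C2, N4, C6 in which N4 carries a formal positive charge and a methyl group. C6 is a methylene end with a formal negative charge, and C2, joined to N4 by a double bond as drawn, holds one hydrogen and the cyano group. The right-hand partner, `[CH:1]#[C:7]SC`, is a terminal alkyne: C7 bears the methylthio group and C1 bears one hydrogen. Reading the labels across the arrow settles which end meets which: C2, the cyano-bearing end of the chain, bonds to C7, the carbon with sulfur on it, and C6, the methylene end, bonds to C1, the terminal carbon. The two ends of the chain thus add across the alkyne, and the three atoms of the one partner and the two of the other close a ring. Counted round the product `CS[C:7]1=[CH:1][CH2:6][N:4](C)[C@@H:2]1C#N`, that ring holds C7, C1, C6, N4 and C2: five atoms, four carbons and one nitrogen, a dihydropyrrole. C7 keeps the methylthio group and stands doubly bonded to C1, which retains its one hydrogen. C6 has become a ring methylene, bonded to both N4 and C1. N4 still carries its methyl group and is now formally neutral, as is C6. C2 holds the cyano group and one hydrogen and now has four single bonds; it is the one stereocentre of the product. The cyano group and the methylthio group end up on neighbouring ring atoms, C2 and C7.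

Each number in a solvent rests on single points at the gas-phase geometries, in electronic energy at B3LYP-D3(BJ)/def2-SVP, and is set against the gas phase; the barrier is counted from the complex of the two partners; up to 0.5 kcal/mol counts as about the same. The calculation on this step gives a barrier of 4.6 kcal/mol in the gas phase. For acetonitrile, the conductor-like model raises the barrier by 1.1 kcal/mol; SMD raises it by 0.7 kcal/mol. For toluene, the conductor-like model raises the barrier by 0.5 kcal/mol; SMD raises it by 0.2 kcal/mol: both count as about the same as in the gas phase. In the conductor-like model the barrier comes out 0.6 kcal/mol higher in acetonitrile than in toluene. Charges are IAO charges. The labelled atoms are C1 and C7 of the alkyne and C2, N4 and C6 of the azomethine ylide; at them C2-C7 and C6-C1 form, C7-C1 drops to a double bond, and C6-N4 is drawn single on both sides. The labelled atoms bear about as much charge, whatever its sign, at the transition state as at the reactant end of the path. Of every 100 steps computed alike whose labelled atoms bear about as much charge, signs aside, at the transition state, acetonitrile in the conductor-like model lowers the barrier in 51, leaves it about the same in 33 and raises it in 16: this step is one of the 16 with the higher barrier; in SMD acetonitrile raises this step's barrier.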